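In `CC(=O)c1ccc([CH:8]=[CH2:7])cc1.FC(F)(F)[C:2](=[O:4])[O:1][OH:9]>>CC(=O)c1ccc([C@H:8]2[CH2:7][O:9]2)cc1.FC(F)(F)[C:2]([OH:4])=[O:1]`, C7-O9, C8-O9 and H9-O4 have to form, and O9-H9 and O9-O1 have to break. As drawn, from left to right, this step is an epoxidation of an alkene by a peracid (the Prilezhaev reaction). The structures show what this asks of each partner. C7 is the methylene end of the alkene, and C8 bears the benzene ring, which also carries the acetyl group. In the product, O9 bridges C7 and C8 in a three-membered ring, and C7-C8 drops to a single bond. On the other partner, C2 carries the trifluoromethyl group. H9 passes from O9 to O4, O1-C2 rises to a double bond, and C2-O4 drops to a single bond, which leaves a carboxylic acid.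

The saddle point and the minima on both sides were optimised at B3LYP-D3(BJ)/def2-SVP in the gas phase, and each further level is a single point on those structures. How high is the barrier, how large is the reaction energy, and how far apart do the levels place them? Unless something else is named, an energy here is an electronic energy at B3LYP-D3(BJ)/def2-SVP in the gas phase, and a barrier is counted from the separated molecules. The step faces a 7.2 kcal/mol barrier at B3LYP-D3(BJ)/def2-SVP in the gas phase, in electronic energy, above the separated molecules. Between its two sides stands a -49.5 kcal/mol reaction energy at B3LYP-D3(BJ)/def2-SVP in the gas phase, in electronic energy, between the separate, relaxed molecules of the two sides.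

The first single point yields an 11.4 kcal/mol barrier at B3LYP/def2-SVP//B3LYP-D3(BJ)/def2-SVP in the gas phase, in electronic energy, above the separated molecules. For the overall step it yields a -49.7 kcal/mol reaction energy at B3LYP/def2-SVP//B3LYP-D3(BJ)/def2-SVP in the gas phase, in electronic energy, between the separate, relaxed molecules of the two sides. Set against B3LYP-D3(BJ)/def2-SVP, B3LYP/def2-SVP//B3LYP-D3(BJ)/def2-SVP raises the barrier, counted from the separated molecules, by 4.2 kcal/mol, both in electronic energy in the gas phase.

A second basis set enters with a 9.3 kcal/mol barrier at B3LYP/6-31G(d)//B3LYP-D3(BJ)/def2-SVP in the gas phase, in electronic energy, above the separated molecules. Its counterpart for the overall step is a -47.8 kcal/mol reaction energy at B3LYP/6-31G(d)//B3LYP-D3(BJ)/def2-SVP in the gas phase, in electronic energy, between the separate, relaxed molecules of the two sides. Set against B3LYP-D3(BJ)/def2-SVP, B3LYP/6-31G(d)//B3LYP-D3(BJ)/def2-SVP raises the barrier, counted from the separated molecules, by 2.1 kcal/mol, both in electronic energy in the gas phase.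

Another functional, on the basis set of the optimisation, brings an 11.1 kcal/mol barrier at PBE0-D3(BJ)/def2-SVP//B3LYP-D3(BJ)/def2-SVP in the gas phase, in electronic energy, above the separated molecules. The overall step then stands at a -55.3 kcal/mol reaction energy at PBE0-D3(BJ)/def2-SVP//B3LYP-D3(BJ)/def2-SVP in the gas phase, in electronic energy, between the separate, relaxed molecules of the two sides. Set against B3LYP-D3(BJ)/def2-SVP, PBE0-D3(BJ)/def2-SVP//B3LYP-D3(BJ)/def2-SVP raises the barrier, counted from the separated molecules, by 3.9 kcal/mol, both in electronic energy in the gas phase.

Functional and basis set are both replaced in the remaining single point, which yields a 14.4 kcal/mol barrier at ωB97X-D/6-311+G(d,p)//B3LYP-D3(BJ)/def2-SVP in the gas phase, in electronic energy, above the separated molecules. The overall step comes with a -54.9 kcal/mol reaction energy at ωB97X-D/6-311+G(d,p)//B3LYP-D3(BJ)/def2-SVP in the gas phase, in electronic energy, between the separate, relaxed molecules of the two sides. Set against B3LYP-D3(BJ)/def2-SVP, ωB97X-D/6-311+G(d,p)//B3LYP-D3(BJ)/def2-SVP raises the barrier, counted from the separated molecules, by 7.2 kcal/mol, both in electronic energy in the gas phase.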